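A silicon atom leaves carbon for oxygen, and a carbon-carbon double bond appears where a single bond stood: how much does it matter which way round that double bond comes out?

Begin with the molecule itself, a small ketone, `C[C:2](=[O:3])[C@@H:7]([SiH:1](C)C)C(F)(F)F`. Its carbonyl carbon C2 carries a methyl group and the oxygen O3. Next to C2 stands C7, which bears one hydrogen, a trifluoromethyl group and the silicon atom Si1. Si1 in turn carries one hydrogen and two methyl groups. The oxygen O3 and the silicon Si1 are both within reach of the same short chain of atoms, and that chain is all the reaction has to work with.

Two paths leave from here. The E-alkene path is drawn as `C[C:2](=[O:3])[C@H:7](C(F)(F)F)[SiH:1](C)C>>C/[C:2]([O:3][SiH:1](C)C)=[CH:7]\C(F)(F)F`. The Z-alkene path is drawn as `C[C:2](=[O:3])[C@@H:7](C(F)(F)F)[SiH:1](C)C>>C/[C:2]([O:3][SiH:1](C)C)=[CH:7]/C(F)(F)F`. Lay the two drawings side by side and the list of changes reads alike: Si1-O3 forms, Si1-C7 breaks, C7-C2 gains double-bond character and C2-O3 drops to a single bond. The paths go by different names for one reason that can be read off the products. In the E-alkene, O3 on C2 and the trifluoromethyl group on C7 stand on opposite sides of the new double bond; in the Z-alkene they stand on the same side. The two drawn reactants differ in their handedness at C7 and in nothing else: they are mirror images, and either enantiomer can take either path.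

A list of bonds carries no energy, and so the drawings leave the real questions open. Where does each transition state stand between its two ends? How high is each barrier? Do the two transition states differ in anything beyond their energy? Do the two products differ in energy at all?

Any statement about progress along a path needs a measure, and here by bond order is meant the Wiberg bond order in the IAO basis, by charge the IAO charge, at B3LYP-D3(BJ)/def2-SVP. With that measure in hand, the calculation places the two saddle points: the transition state is central in both paths.

Next come the heights. Every energy from here on rests on one convention: barriers are counted from the reactant at its lowest located minimum; unless something else is named they are given in electronic energy, in the gas phase, at ωB97M-V/def2-TZVP//B3LYP-D3(BJ)/def2-SVP. Set against each other, from the Z-alkene path to the E-alkene path the barrier in electronic energy above the reactant at its lowest located minimum at ωB97M-V/def2-TZVP//B3LYP-D3(BJ)/def2-SVP in the gas phase goes down by 4.0 kcal/mol, from 31.1 kcal/mol to 27.1 kcal/mol. For the fork as a whole, the E-alkene path is favoured over the Z-alkene path, of the paths computed.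

A gap between two barriers is only a number until one asks what stands behind it, and the transition states themselves are the place to look. What can be said of the two bonds at silicon on the Z-alkene path? At silicon, Si1-C7 and Si1-O3 are about equally far along at the Z-alkene transition state. The E-alkene structure now has to be held beside it, atom by atom. Do the shares of bond change differ between the two paths? Do the charges on Si1, C7 and O3 differ? Compared directly, the two paths are about the same in the share of its change in bond order that Si1-O3 has made, the share of its change in bond order that Si1-C7 has made, the charge on Si1, the charge on C7 and the charge on O3, all at the transition state.

The products remain to be examined. Does one alkene stand apart from the other in energy? Over the whole step, the reaction energy in electronic energy between the separate, relaxed molecules of the two sides at ωB97M-V/def2-TZVP//B3LYP-D3(BJ)/def2-SVP in the gas phase on the Z-alkene path, -9.4 kcal/mol, and that on the E-alkene path, -9.4 kcal/mol, are about the same.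

One check is left for a careful reader, and it concerns the method. The functional that produced the geometries delivers barriers of its own, and these can be laid beside the gap already given. For comparison, the barrier in electronic energy above the reactant at its lowest located minimum at B3LYP-D3(BJ)/def2-SVP in the gas phase on the E-alkene path, 29.6 kcal/mol, is lower than that on the Z-alkene path, 34.6 kcal/mol.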